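Which groups sit on or next to the reacting atoms in `c1ccc([C:5]#[N+:2][CH2-:9])cc1.Fc1ccc([C:1]#[CH:8])cc1>>Fc1ccc([C:1]2=[CH:8][C:5](c3ccccc3)=[N:2][CH2:9]2)cc1`? In the nitrile ylide, a phenyl ring is bonded to C5, a triple bond joins C5 to N2, and N2 is bonded to the methylene end C9, which has two hydrogens. N2 carries the formal plus charge and C9 the formal minus charge. In the alkyne, C1 bears a para-fluorophenyl group, and C8, the terminal carbon, bears one hydrogen.

The step drawn here, read from left to right, is a 1,3-dipolar cycloaddition of a nitrile ylide to an alkyne.

Which atoms of the two molecules become bonded? Two bonds form, and each joins an atom of the ylide to an atom of the alkyne. C5-C8 forms between the phenyl-bearing carbon and the hydrogen-bearing alkyne carbon. C9-C1 forms between the methylene end and the aryl-bearing alkyne carbon.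

What is new in the product? It holds a five-membered ring made up of C1, C8, C5, N2 and C9. A double bond between C1 and C8 stands in place of the triple bond of the alkyne, and a double bond between C5 and N2 stands in place of the triple bond of the ylide. The formal charges on N2 and C9 are gone, and the product is drawn neutral.

Gas phase, electronic energies, barriers from the separated molecules; the geometries come from B3LYP-D3(BJ)/def2-SVP. This step's barrier is 4.9 kcal/mol at B3LYP-D3(BJ)/def2-SVP and 8.6 kcal/mol at ωB97M-V/def2-TZVP: it moves by +3.7 kcal/mol. The 143 steps of its class computed alike show +2.8 kcal/mol in the median for that change, eight of ten between +2.2 kcal/mol and +3.5 kcal/mol: this step lies over the upper end of that span. For a next step computed alike expect the barrier at ωB97M-V/def2-TZVP within 0.7 kcal/mol of its barrier at B3LYP-D3(BJ)/def2-SVP plus the class's median: in the class itself that held for eight of ten or more of the steps. Left as it stands, this step's 4.9 kcal/mol at B3LYP-D3(BJ)/def2-SVP lies 3.7 kcal/mol from its barrier at ωB97M-V/def2-TZVP; the class's median added gives a sum of 7.7 kcal/mol, 0.9 kcal/mol away: outside the allowance. None of the 143 steps counted is this step.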